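What exactly changes, atom by atom, when these two molecules become one?

The ring of atoms in which the bonds change can be read off the reaction as drawn: `C[C:9]1=[CH:4]CC[CH:1]=[CH:3]1.C[C:5]#[C:2]C#N>>C[C:9]1=[CH:3][C@@H:1]2CC[C@H:4]1[C:2](C#N)=[C:5]2C`. As drawn, from left to right, this step is a Diels-Alder reaction with an alkyne as the dienophile. That ring has six atoms, four from the left-hand molecule and two from the right-hand one.

On the left stands `C[C:9]1=[CH:4]CC[CH:1]=[CH:3]1`, a six-membered carbon ring whose double bonds are C4-C9 and C3-C1, linked by the single bond C9-C3. The ends of this diene are C4 and C1, each with one hydrogen, and a methyl group sits on C9. Beside it stands `C[C:5]#[C:2]C#N`, whose triple bond C2-C5 is the reacting one; C5 bears a methyl group and C2 bears a cyano group.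

The right-hand side shows one bicyclic molecule, `C[C:9]1=[CH:3][C@@H:1]2CC[C@H:4]1[C:2](C#N)=[C:5]2C`. Two bonds form. C4-C2 joins the diene end beside the methyl-bearing C9 to the cyano-bearing carbon, and C1-C5 joins the other diene end to the methyl-bearing alkyne carbon. No bond is gone altogether. C4-C9 drops to a single bond, and so does C3-C1. C9-C3 rises to a double bond. C2-C5 drops to a double bond. In the product as drawn, C1 and C4 are both stereocentres.

Each reaction energy is the difference between the separate, relaxed molecules of the two sides: what the product side has, less what the reactant side has; the class is one in which two molecules become one; the geometries, the harmonic frequencies and the energies all come from one level, B3LYP-D3(BJ)/def2-SVP in the gas phase. The correction of this step is +4.8 kcal/mol: its reaction energy is -52.6 kcal/mol in electronic energy and -47.8 kcal/mol with zero-point energy. Zero-point energy is what vibrations hold even at absolute zero; one molecule made from two has more vibrations than the two had together. Across all classes, over 22,029 computed steps in which two molecules become one (none larger than 28 non-hydrogen atoms), +4.5 kcal/mol is the median correction, and from +3.4 kcal/mol to +5.6 kcal/mol lie four in five; for a similar step of a class not counted here: add 4.5 kcal/mol to its electronic reaction energy; margin 1.1 kcal/mol. That margin comes from the classes counted, most of them cycloadditions, and holds less often outside them. The 121 steps counted for this class have their median correction at +4.5 kcal/mol, and four in five of the corrections lie between +3.7 kcal/mol and +5.2 kcal/mol; this step lies inside that range. To estimate the reaction energy with zero-point energy of a further step of this class, add 4.5 kcal/mol to its electronic reaction energy and allow 0.8 kcal/mol, that range's farthest reach from its median; the two margins come from how far the corrections scatter; the error of the level itself is in neither. For this step the count of molecules alone leads to -48.1 kcal/mol, the calculation to -47.8 kcal/mol: a gap of 0.3 kcal/mol, inside the count's margin of 1.1 kcal/mol. By the class's rule the estimate is -52.6 kcal/mol plus 4.5 kcal/mol, or -48.1 kcal/mol: a gap of 0.3 kcal/mol to the computed -47.8 kcal/mol, inside that rule's margin of 0.8 kcal/mol; here the two rules come equally near.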